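`O=[C:5]=[CH:3]Cl.Clc1ccccc1[CH:1]=[O:6]`

Which bonds between C1, C3, C5 and O6 have to be made, and which have to be broken, in `O=[C:5]=[CH:3]Cl.Clc1ccccc1[CH:1]=[O:6]>>O=[C:5]1[C@@H:3](Cl)[C@@H:1](c2ccccc2Cl)[O:6]1`? The step drawn here, read from left to right, is a [2+2] cycloaddition of a ketene with a carbonyl compound to a beta-lactone.

Two bonds form: C3-C1 and C5-O6. C3-C5 drops to a single bond, and C1-O6 drops to a single bond. None of the bonds between these four atoms breaks, as each of the two old links keeps its single bond.

What are the two molecules? The ketene `O=[C:5]=[CH:3]Cl` is a chain of three heavy atoms, an unlabelled oxygen, C5 and C3, joined by two adjacent double bonds. The aldehyde `[O:6]=[CH:1]c1ccccc1Cl` has its double bond between C1 and O6. Both molecules are neutral, and neither carries a formal charge.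

What sits at the reacting atoms? C5 carries only the unlabelled oxygen and C3. C3 carries one hydrogen and one chlorine. C1 carries one hydrogen and a benzene ring, and that ring has a chlorine of its own on the carbon next to the one attached to C1. O6 is bonded to C1 alone. The benzene ring and both carbon-chlorine bonds appear unchanged on the two sides of the reaction.

What is new in the product `O=[C:5]1[O:6][C@H:1](c2ccccc2Cl)[C@@H:3]1Cl`? It has a four-membered ring of C1, C3, C5 and O6. C5 now bears O6 in the ring and retains its unlabelled oxygen as a carbonyl group. C1 and C3 are now stereocentres, each with a configuration given in the drawing.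

Counted from the separated molecules: electronic energies, gas phase, geometries from B3LYP-D3(BJ)/def2-SVP throughout. Between B3LYP-D3(BJ)/def2-SVP and ωB97M-V/def2-TZVP this step's barrier moves by +5.7 kcal/mol: from 11.3 kcal/mol to 17.0 kcal/mol. Eight of ten of the 357 steps of its class computed alike show a move between +3.5 kcal/mol and +6.6 kcal/mol, with a median of +4.8 kcal/mol: this step lies inside that span. What to allow for on a next step of this class computed alike: 1.8 kcal/mol around the barrier at B3LYP-D3(BJ)/def2-SVP with the class's median added, as in eight of ten or more of these steps. On this step itself 11.3 kcal/mol with the median added gives 16.1 kcal/mol, 0.9 kcal/mol from the 17.0 kcal/mol at ωB97M-V/def2-TZVP: within that allowance.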